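`CCC(=O)[C:6]1=[CH:7][O:1][C:2]1(C)C>>CCC(=O)[C:6]([CH:7]=[O:1])=[C:2](C)C`

`C[C:2]1(C)[O:1][CH:7]=[C:6]1c1cccc(C(F)(F)F)c1>>C[C:2](C)=[C:6](c1cccc(C(F)(F)F)c1)[CH:7]=[O:1]`

The two reactions drawn here belong to one class: read from left to right, each is a four-electron ring opening of a 2H-oxete.

The single change between the two structures is the group on C6: a propanoyl group in the propanoyl member, a 3-(trifluoromethyl)phenyl group in the 3-(trifluoromethyl)phenyl member. The remainder of the two reactants is identical. Each is a four-membered ring of O1, C2, C6 and C7, with O1 bonded to C2 and to C7, a ring double bond between C6 and C7, and one hydrogen on C7. C2 is a saturated ring carbon with two methyl groups.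

In both reactions O1-C2 breaks, and no new bond forms. O1-C7 rises to a double bond, C6-C2 rises to a double bond, and C7-C6 drops to a single bond.

The varied group stands on C6, a ring atom bonded to C2, which is one end of the breaking bond. C6 is itself no end of that bond, and both of its ring bonds change order. In the propanoyl member, C6 is bonded to the carbonyl carbon of a ketone that ends in an ethyl group. In the 3-(trifluoromethyl)phenyl member, C6 is bonded to a benzene ring, and the trifluoromethyl group stands further off, at the meta position of that ring.

Each product is an open-chain aldehyde: C7 and O1 form the aldehyde group on C6, and C6 is double-bonded to C2, which keeps its two methyl groups. The propanoyl product keeps its ketone on C6, and the 3-(trifluoromethyl)phenyl product keeps its benzene ring there.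

All barriers here are electronic energies in the gas phase; for either member a barrier is the height above the reactant at its lowest located minimum; a gap is called only where it is larger than 1.0 kcal/mol; one set of geometries, from B3LYP-D3(BJ)/def2-SVP, serves both levels.

At B3LYP-D3(BJ)/def2-SVP, the propanoyl member has a barrier of 19.7 kcal/mol and the 3-(trifluoromethyl)phenyl member one of 24.2 kcal/mol; the propanoyl member's is the lower by 4.5 kcal/mol.

At ωB97M-V/def2-TZVP the calculation gives 23.5 kcal/mol for the propanoyl member and 28.0 kcal/mol for the 3-(trifluoromethyl)phenyl member; the gap is 4.5 kcal/mol, and the lower barrier is the propanoyl member's.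

The propanoyl member's barrier moves by +3.8 kcal/mol from B3LYP-D3(BJ)/def2-SVP to ωB97M-V/def2-TZVP, the 3-(trifluoromethyl)phenyl member's by +3.8 kcal/mol: taken as the 3-(trifluoromethyl)phenyl member's barrier less the propanoyl member's, the gap is +4.5 kcal/mol before the change and after, no move to the tenth.

Among 368 counted pairs that 264 reactions of the class form, the sizes of the moves have these medians: 3.5 kcal/mol for a barrier, 0.3 kcal/mol for a gap; for eight of ten gaps the move is 1.5 kcal/mol or less; the order that is called at B3LYP-D3(BJ)/def2-SVP, in 296 pairs, stands at ωB97M-V/def2-TZVP in 279, is turned round in none and is too close to call in 17; this pair is among those counted.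

As for a further pair of this class, the gap at ωB97M-V/def2-TZVP is estimated as the gap at B3LYP-D3(BJ)/def2-SVP, plus or minus 1.5 kcal/mol in eight cases of ten; a barrier by itself moves by 3.5 kcal/mol in the median, at least twice as far as a gap (0.3 kcal/mol); what is counted is how the change of level carries through a pair, not the error of either level.

For this pair the gap's move is 0.0 kcal/mol: within the 1.5 kcal/mol of eight in ten; and the order stands: the lower barrier is the propanoyl member's at B3LYP-D3(BJ)/def2-SVP and at ωB97M-V/def2-TZVP.

How often such an estimate holds was counted on some computed cases of the class; for further cases it may hold less often.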